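Study notes on one step, structures first: `CC[N:6]=[N+:8]=[N-:3].C1COC(C[C:9]#[CH:2])O1>>CC[n:6]1[n:8][n:3][cH:2][c:9]1CC1OCCO1`. On the nitrogen side, N6 carries the ethyl group, N8 sits in the middle of the chain and N3 is the bare end. On the carbon side, C2 is the terminal carbon with its hydrogen, and C9 carries a methylene. That methylene leads on to a five-membered ring with two oxygens in it, and this ring stays untouched in the product. Partner A is `CC[N:6]=[N+:8]=[N-:3]`, which bears N3, N6 and N8, and partner B is `[CH:2]#[C:9]CC1OCCO1`, which bears C2 and C9. The step drawn here, read from left to right, is a 1,3-dipolar cycloaddition of an azide to an alkyne.

Two bonds form, N6-C9 and N3-C2. With them a new ring closes through N6, N8, N3, C2 and C9, and the ethyl group ends up on N6, right beside the carbon with the methylene. So the two substituted ends meet on one side, and N3 and C2 meet on the other. Convention for later: bond orders are Wiberg bond orders in the IAO basis, at B3LYP-D3(BJ)/def2-SVP.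

The forecaster reasoned that neither substituent would strongly polarize its partner. It mistook N3 for the more nucleophilic end, which in an azide is the substituted nitrogen, here N6, and reasoned that C2 should be the more electrophilic end of the alkyne. The forecaster expected N3-C2 to be further along than N6-C9 at the transition state. The forecaster thought that the ethyl group and the methylene would meet at N6-C9 and that this contact should stay the longer one. It also guessed a length for each forming bond. For the barrier the forecaster reasoned that unactivated partners should react slowly and that the meeting of the substituted ends should add an extra cost.

Now the saddle point. The optimised structure has 2.24 Å for N6-C9 and 2.14 Å for N3-C2 at the transition state. The forecast of 2.29 Å for N6-C9 was 0.05 Å too long, which counts as a hit. The forecast of 2.18 Å for N3-C2 was 0.04 Å too long, which counts as a hit.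

How far have the bonds come at this point? The two forming contacts carry a bond order of 0.25 for N6-C9 and a bond order of 0.32 for N3-C2. The other three ring bonds stand at a bond order of 1.48 for N6-N8, a bond order of 2.07 for N8-N3 and a bond order of 2.54 for C9-C2. On the scale of each bond's whole change, N6-C9 stands at 20% of its change in bond order, and N3-C2 stands at 23% of its change in bond order. The blind forecast that N3-C2 would be further along than N6-C9 at the transition state stays open: the calculation does not settle it. Averaging over the pair, the two forming bonds have made 21% of their change in bond order on average at the transition state, and the transition state is early. Along the whole route, along the path the bonds change in one stage.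

How high is the climb? Unless something else is named, barriers are counted from the separated molecules and given in electronic energy, in the gas phase, at ωB97M-V/def2-TZVP//B3LYP-D3(BJ)/def2-SVP. The calculation gives a barrier that comes to 18.5 kcal/mol above the separated molecules, in electronic energy at ωB97M-V/def2-TZVP//B3LYP-D3(BJ)/def2-SVP in the gas phase. The blind forecast of 26.5 kcal/mol for the barrier in electronic energy above the separated molecules at ωB97M-V/def2-TZVP//B3LYP-D3(BJ)/def2-SVP in the gas phase was 8.0 kcal/mol too high.

What does it cost to bend each partner into shape? The electronic distortion energy of partner B at B3LYP-D3(BJ)/def2-SVP in the gas phase, 8.2 kcal/mol, is smaller than that of partner A, 18.4 kcal/mol. Against that bending stands an electronic interaction energy of -15.0 kcal/mol between the two distorted partners at the transition state at B3LYP-D3(BJ)/def2-SVP in the gas phase.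

And the frontier orbitals across the two partners? The gap from the HOMO of partner A to the LUMO of partner B at B3LYP-D3(BJ)/def2-SVP, 8.0 eV, is larger than the gap from the HOMO of partner B to the LUMO of partner A at B3LYP-D3(BJ)/def2-SVP, 6.2 eV.

Where does the step end? The path finishes at a reaction energy of -78.3 kcal/mol between the separate, relaxed molecules of the two sides, in electronic energy at ωB97M-V/def2-TZVP//B3LYP-D3(BJ)/def2-SVP in the gas phase.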